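I begin with what the forecaster could see. It saw the structures, the bonds that change, the level and the medium. It saw no number of the calculation. So I start where it started, with the drawing.

The reaction as drawn is `[SH-:8].C[S+:2](C)[CH2:7]C1CC1>>C1CC1[CH2:7][SH:8].C[S:2]C`.

As drawn, from left to right, this step is a bimolecular nucleophilic substitution at an onium salt by an anion.

Partner A is `[SH-:8]`, which bears S8, and partner B is `C[S+:2](C)[CH2:7]C1CC1`, which bears S2 and C7.

I read the atoms one at a time. S8 bears one hydrogen and a formal negative charge. S2 bears two methyl groups and a formal positive charge. C7 is a methylene carbon joined to S2 and to a three-membered carbon ring. S8-C7 forms and C7-S2 breaks. Both products are neutral as drawn. That settles the atoms I have to watch.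

Now I follow the forecaster, one step at a time. The forecaster judged the charge pattern favourable, with an ion pair going over to neutral products. The forecaster thought that attack at a primary carbon should be easy. The forecaster argued that the cyclopropyl ring should help by stabilising positive charge on C7. A soft, polarisable nucleophile on a soft sulfonium centre should also keep the barrier down. Solvation should favour the small anion in the complex, and that should hold the barrier up. The forecaster concluded that these effects would balance into a single figure for the barrier.

Then comes the geometry. The forecaster reasoned that the loss of charge would make the step strongly exergonic. It concluded that the transition state would be early. The forecaster pictured S8-C7 still long and C7-S2 only modestly stretched.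

That is the whole forecast. I turn to the calculation and fix the ground first. Here the level is ωB97M-V/def2-TZVP//B3LYP-D3(BJ)/ma-def2-SVP (with p functions on hydrogen) in a conductor-like polarizable continuum model of acetonitrile, energies are told in free energy (low modes after Grimme, 1 M) and a barrier is measured from the complex of the two partners, save where something else is named; the geometries were optimised in that medium too.

I begin with the orbitals. Which pair of frontier orbitals lies closer? The gap from the HOMO of partner A to the LUMO of partner B at B3LYP-D3(BJ)/ma-def2-SVP (with p functions on hydrogen), 5.1 eV, is smaller than the gap from the HOMO of partner B to the LUMO of partner A at B3LYP-D3(BJ)/ma-def2-SVP (with p functions on hydrogen), 8.9 eV. I take that pairing as the one at work and move on.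

What does the saddle point cost, and who pays? I split the cost between the two partners. The 0.0 kcal/mol of electronic energy to distort partner A, the 20.9 kcal/mol of electronic energy to distort partner B and the electronic interaction energy of -8.3 kcal/mol between them add up to the barrier of 12.6 kcal/mol in electronic energy above the separated molecules at B3LYP-D3(BJ)/ma-def2-SVP (with p functions on hydrogen) in a conductor-like polarizable continuum model of acetonitrile.

That split is one account of the cost. The account I want for the forecast is the other one. The saddle point stands at a barrier of 22.4 kcal/mol in free energy (low modes after Grimme, 1 M) above the complex of the two partners at ωB97M-V/def2-TZVP//B3LYP-D3(BJ)/ma-def2-SVP (with p functions on hydrogen) in a conductor-like polarizable continuum model of acetonitrile. The blind forecast of 20.0 kcal/mol for the barrier in free energy (low modes after Grimme, 1 M) above the complex of the two partners at ωB97M-V/def2-TZVP//B3LYP-D3(BJ)/ma-def2-SVP (with p functions on hydrogen) in a conductor-like polarizable continuum model of acetonitrile lies 2.4 kcal/mol under the calculated value.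

Now the two ends of the path. For the whole step I get a reaction energy that comes to -18.6 kcal/mol in free energy (low modes after Grimme, 1 M) between the minima at the two ends of the path at ωB97M-V/def2-TZVP//B3LYP-D3(BJ)/ma-def2-SVP (with p functions on hydrogen) in a conductor-like polarizable continuum model of acetonitrile.

Next I go to the geometry, and I take the breaking bond to begin with. The path opens with C7-S2 at 1.84 Å at the reactant end of the path. The saddle point has C7-S2 at 2.41 Å at the transition state. The forecast of 2.30 Å for C7-S2 is 0.11 Å shorter than the calculated value and counts as a hit.

I go on to the bond that forms. The saddle point has S8-C7 at 2.73 Å. The forecast of 2.50 Å for S8-C7 is 0.23 Å shorter than the calculated value. The path closes with S8-C7 at 1.85 Å at the product end of the path.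

One geometric question remains: how do the three reacting atoms line up? The optimised structure has an angle S8-C7-S2 of 157° at the transition state.

Lengths alone do not tell me where the saddle point sits on the path. I need a second measure. By bond order is meant the Wiberg bond order in the IAO basis, by charge the IAO charge, at B3LYP-D3(BJ)/ma-def2-SVP (with p functions on hydrogen).

How much charge crosses between the partners? Partner A has given up 0.28 e of charge at the transition state, and partner B has taken up 0.28 e of charge at the transition state.

And how far has each bond come? The saddle point carries a bond order of 0.33 for S8-C7 at the transition state and a bond order of 0.43 for C7-S2. S8-C7 stands at 31% of its change in bond order, and C7-S2 stands at 54% of its change in bond order. The two forming and breaking bonds have made 43% of their change in bond order on average.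

The blind forecast that the transition state would be early does not hold: the saddle point is central.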